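`CC(C)N=[CH2:2].O=[C:7]=[NH:4]`

The ring of atoms in which the bonds change has four members at the saddle point, C2, C7, N4 and H2, in the reaction `CC(C)N=[CH2:2].O=[C:7]=[NH:4]>>CC(C)/N=[CH:2]\[C:7](=O)[NH2:4]`. This step is classed by the bonds that change in it: a carbon-carbon bond forms, a hydrogen-nitrogen bond forms, a carbon-hydrogen bond breaks and a carbon-nitrogen double bond becomes a single bond; the other members are steps that start from two molecules, taken from a public data set and computed anew, that share this pattern. Membership goes by the changing bonds and by which of them share an atom, not by what else the molecules bear; the largest member has 10 non-hydrogen atoms.

The imine `[CH2:2]=NC(C)C` carries an isopropyl group on its nitrogen. That nitrogen is double-bonded to C2, a carbon with two hydrogens and no other group, and H2 is the one of those hydrogens that reacts. Isocyanic acid, `[NH:4]=[C:7]=O`, is a chain of three heavy atoms with C7 in the middle, double-bonded to oxygen on one side and to N4 on the other. N4 bears one hydrogen. Neither molecule carries a formal charge as drawn. C7-C2 forms between the imine carbon and the carbon of the acid, which joins the two molecules into one. C2-H2 breaks and N4-H2 forms in the same step, handing H2 from carbon to nitrogen. C7-N4 drops to a single bond. What is new in the product `CC(C)/N=[CH:2]\[C:7]([NH2:4])=O` is a primary amide group on the imine carbon: C2 now bears one hydrogen and C7, C7 bears oxygen, N4 and C2, and N4 bears two hydrogens, the former H2 among them.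

One level throughout, B3LYP-D3(BJ)/def2-SVP, geometries and harmonic frequencies included; 298.15 K, ideal gases at 1 atm each; in this class two molecules meet at the saddle point; each barrier is taken from the separated molecules. Three terms lead from the electronic barrier to the free energy of activation: zero-point energy, thermal enthalpy, and minus the temperature times the entropy, each as a change. This step has an electronic barrier of 61.3 kcal/mol; in free energy it stands at 70.9 kcal/mol: a correction of +9.6 kcal/mol. +11.6 kcal/mol is the entropy term by itself: where two molecules moved and turned freely, one unit does so at the saddle point, and the rest has become vibration. Four in five of 75 counted steps of the class show a correction from +7.4 kcal/mol to +11.2 kcal/mol, median +9.0 kcal/mol; this step's correction lies inside that range. An estimate for a further step of the class: its electronic barrier and 9.0 kcal/mol on top, give or take 2.2 kcal/mol; at least four counted steps in five bear that out. Tried on this step: 61.3 kcal/mol and 9.0 kcal/mol add up to 70.3 kcal/mol; the calculation gives 70.9 kcal/mol: 0.6 kcal/mol off, inside the margin.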